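`C[S:7]Cc1ccoc1.N#C[CH2:9][Br:2]`

In one of the two molecules the sulfur S7 carries a methyl group and a methylene group that leads on to a furan ring. In the other the carbon C9 is a methylene carbon with a cyano group and the bromine Br2 on it. The reaction as drawn is `C[S:7]Cc1ccoc1.N#C[CH2:9][Br:2]>>C[S@@+:7](Cc1ccoc1)[CH2:9]C#N.[Br-:2]`. As drawn, from left to right, this step is a bimolecular alkylation of a sulfide by an alkyl halide to a sulfonium salt. The bond S7-C9 forms and the bond C9-Br2 breaks. The product side holds a cation with a formal positive charge on S7, and bromide as a separate anion.

What should this step cost, judged from the structures alone? The forecaster reasoned that neither group on S7 should hinder the approach to a primary carbon. The forecaster thought the furan ring too remote from the sulfur to matter much. The forecaster expected the cyano group on C9 to lower the barrier against a simple primary alkyl bromide, and bromide should be a good leaving group. The forecaster reasoned that the charge separation developing from neutral partners would still add to the barrier. The forecaster expected the separated ions to lie below the reactants, but it thought the gain would stay limited because a sulfur-carbon bond replaces a carbon-bromine bond and the sulfonium ion should be only moderately stabilised.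

How high is the climb in the calculation? Unless something else is named, an energy here is an electronic energy at ωB97M-V/def2-TZVP on geometries from B3LYP-D3(BJ)/ma-def2-SVP (with p functions on hydrogen) in a conductor-like polarizable continuum model of acetonitrile, and a barrier is counted from the separated molecules; the geometries were optimised in that medium too. On that convention the calculation finds an 18.9 kcal/mol barrier in electronic energy above the separated molecules at ωB97M-V/def2-TZVP//B3LYP-D3(BJ)/ma-def2-SVP (with p functions on hydrogen) in a conductor-like polarizable continuum model of acetonitrile. The blind forecast of 20.0 kcal/mol for the barrier in electronic energy above the separated molecules at ωB97M-V/def2-TZVP//B3LYP-D3(BJ)/ma-def2-SVP (with p functions on hydrogen) in a conductor-like polarizable continuum model of acetonitrile came out 1.1 kcal/mol too high, which counts as a hit.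

Where else can the count start? The two partners also form a complex at the reactant end of the path. The saddle point carries a 21.8 kcal/mol barrier in electronic energy above the complex of the two partners at ωB97M-V/def2-TZVP//B3LYP-D3(BJ)/ma-def2-SVP (with p functions on hydrogen) in a conductor-like polarizable continuum model of acetonitrile.

How far apart do the two zeros lie where the geometries were made? Counted from the complex of the two partners the barrier in electronic energy at B3LYP-D3(BJ)/ma-def2-SVP (with p functions on hydrogen) in a conductor-like polarizable continuum model of acetonitrile is 4.0 kcal/mol higher than counted from the separated molecules. One caution: in a basis of this size each partner borrows the other's basis functions once the two are close, which lowers the complex and the transition state by a few kcal/mol against the separated molecules (basis-set superposition).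

What does the choice of method do to the height? The barrier in electronic energy above the separated molecules in a conductor-like polarizable continuum model of acetonitrile, always with the saddle point and the minima on both sides as optimised at B3LYP-D3(BJ)/ma-def2-SVP (with p functions on hydrogen), comes to 9.6 kcal/mol at B3LYP-D3(BJ)/ma-def2-SVP (with p functions on hydrogen), 9.5 kcal/mol at B3LYP-D3(BJ)/def2-TZVP, 17.6 kcal/mol at M06-2X/def2-TZVP, 12.7 kcal/mol at PBE0-D3(BJ)/def2-TZVP and 18.9 kcal/mol at ωB97M-V/def2-TZVP.

And the medium, how much of the height does it touch? Going from the gas phase to a conductor-like polarizable continuum model of acetonitrile at B3LYP-D3(BJ)/ma-def2-SVP (with p functions on hydrogen), both on the geometries optimised in a conductor-like polarizable continuum model of acetonitrile, in electronic energy, lowers the barrier, counted from the separated molecules, by 6.6 kcal/mol. Two other continua come in on the same footing. Going from the gas phase to a conductor-like polarizable continuum model of dichloromethane at B3LYP-D3(BJ)/ma-def2-SVP (with p functions on hydrogen), both on the geometries optimised in a conductor-like polarizable continuum model of acetonitrile, in electronic energy, lowers the barrier, counted from the separated molecules, by 5.8 kcal/mol. Going from the gas phase to a conductor-like polarizable continuum model of water at B3LYP-D3(BJ)/ma-def2-SVP (with p functions on hydrogen), both on the geometries optimised in a conductor-like polarizable continuum model of acetonitrile, in electronic energy, lowers the barrier, counted from the separated molecules, by 6.8 kcal/mol.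

Where does the step lead? The path ends with a -7.7 kcal/mol reaction energy in electronic energy between the minima at the two ends of the path at ωB97M-V/def2-TZVP//B3LYP-D3(BJ)/ma-def2-SVP (with p functions on hydrogen) in a conductor-like polarizable continuum model of acetonitrile. The geometry's own method gives a -8.2 kcal/mol reaction energy in electronic energy between the minima at the two ends of the path at B3LYP-D3(BJ)/ma-def2-SVP (with p functions on hydrogen) in a conductor-like polarizable continuum model of acetonitrile. The two sides stand at a -3.0 kcal/mol reaction energy in electronic energy between the separate, relaxed molecules of the two sides at ωB97M-V/def2-TZVP//B3LYP-D3(BJ)/ma-def2-SVP (with p functions on hydrogen) in a conductor-like polarizable continuum model of acetonitrile. The blind forecast of -6.0 kcal/mol for the reaction energy in electronic energy between the separate, relaxed molecules of the two sides at ωB97M-V/def2-TZVP//B3LYP-D3(BJ)/ma-def2-SVP (with p functions on hydrogen) in a conductor-like polarizable continuum model of acetonitrile came out 3.0 kcal/mol too low.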